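Notes for later me: one step, one ring. The step as drawn: `C[C@:5]1([CH:8]=O)[CH:4]=[CH:9][CH:2]=[C:3]1Oc1ccccc1>>C[C:5]1=[C:3](Oc2ccccc2)[CH:2]=[CH:9][C@@H:4]1[CH:8]=O`.

Left side. A five-membered carbon ring, and C5 is the ring atom with four bonds to carbon: it carries a methyl group and a formyl group, whose carbon is C8, and it has no hydrogen. Its two ring neighbours are C4 and C3. C4 bears a hydrogen and is double-bonded to C9. C3 bears a phenoxy group through its oxygen and is double-bonded to C2. C9 and C2 each bear a hydrogen and are joined by a single bond. So this is a cyclopentadiene ring with C5 as its saturated carbon, and C5 is the stereocentre of the reactant.

Right side. The same five ring atoms. The methyl group stays on C5 and the phenoxy group stays on C3, but C5 no longer carries the formyl group. That group now stands on C4, next to a hydrogen, and C4 is the saturated ring carbon and the new stereocentre.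

Now the bookkeeping, reading one side against the other. C8-C4 forms and C8-C5 breaks, so one bond forms and one breaks. C5-C3 rises to a double bond, and so does C9-C2. C4-C9 drops to a single bond, and so does C2-C3. Both ring double bonds have therefore shifted one place around the ring, and all of this belongs to the same step. The formyl group travels whole: its carbon-oxygen double bond is drawn on both sides, and C8 is the atom that changes partner. No hydrogen changes place. In the product, the double bond C5-C3 has the methyl group at one end and the phenoxy group at the other.

Each number in a solvent rests on single points at the gas-phase geometries, in electronic energy at B3LYP-D3(BJ)/def2-SVP, and is set against the gas phase; the barrier is counted from the minimum at the reactant end of the path; up to 0.5 kcal/mol counts as about the same. The calculation gives a barrier of 14.7 kcal/mol in the gas phase for this step. In acetonitrile the conductor-like model leaves the barrier unchanged to the tenth of a kcal/mol and SMD lowers it by 0.2 kcal/mol: both count as about the same as in the gas phase. In toluene the conductor-like model leaves the barrier unchanged to the tenth of a kcal/mol and SMD lowers it by 0.3 kcal/mol: both count as about the same as in the gas phase. Between the two solvents in the conductor-like model the barrier differs by 0.0 kcal/mol, which counts as about the same. By charge is meant the IAO charge. The labelled atoms are, as drawn, the five ring carbons C2, C3, C4, C5 and C9 and the formyl carbon C8: C8-C4 forms, C8-C5 breaks, C5-C3 and C9-C2 rise to double bonds, and C4-C9 and C2-C3 drop to single bonds. The labelled atoms bear about as much charge, whatever its sign, at the transition state as at the reactant end of the path. Take 100 steps computed alike whose labelled atoms bear about as much charge, signs aside, at the transition state: acetonitrile in the conductor-like model lowers the barrier in 46 of them, leaves it about the same in 36 and raises it in 18; this step is among the 36 with about the same barrier; in SMD acetonitrile leaves this step's barrier about the same.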